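Start from what the drawing shows, and ask what it leaves open. The step as drawn is `FC(F)(F)C(F)(F)[C@@H]1C[C@@H:6]2[CH:3]=[N:5][C@H:9]1[N:7]=[N:1]2>>FC(F)(F)C(F)(F)[C@@H]1C[CH:6]=[CH:3][N:5]=[CH:9]1.[N:1]#[N:7]`. C6 and C9 are the two bridgeheads of the reactant, and each bears one hydrogen. Three bridges join them. In one, N1 sits on C6, N7 sits on C9, and a double bond links N1 and N7. In another, C3 sits on C6, N5 sits on C9, and a double bond links C3 and N5. The third bridge has two carbons: a methylene group on C6, and on C9 a carbon that bears the pentafluoroethyl group.

The step drawn here, read from left to right, is a retro-Diels-Alder loss of dinitrogen from the bridged adduct of an azine and an alkene or allene.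

Two bonds break, C6-N1 and N7-C9. C6-C3 rises to a double bond, C9-N5 rises to a double bond, N1-N7 rises to a triple bond, and N5-C3 drops to a single bond. N1 and N7 leave as dinitrogen. The ring that remains has six atoms.

The drawing carries no energy, and a sceptic has questions for it. How high is the barrier? Counted from where? Which number deserves the name "the barrier" at all?

The terms have to be fixed at the outset: unless something else is named, an energy here is an electronic energy at ωB97M-V/def2-TZVP on geometries from B3LYP-D3(BJ)/def2-SVP in the gas phase and a barrier is counted from the reactant at its lowest located minimum. The calculation finds a 12.1 kcal/mol barrier above the reactant at its lowest located minimum, in electronic energy at ωB97M-V/def2-TZVP//B3LYP-D3(BJ)/def2-SVP in the gas phase.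

Is that lowest minimum the place where the path itself begins? The path has a minimum of its own at the reactant end, a separate starting point, and counting from there yields a 10.3 kcal/mol barrier above the minimum at the reactant end of the path, in electronic energy at ωB97M-V/def2-TZVP//B3LYP-D3(BJ)/def2-SVP in the gas phase.

Two numbers now stand for one saddle point, both at one level. What happens when the level changes and the structures stay put? Level after level on the same structures (the saddle point and the minima on both sides, from B3LYP-D3(BJ)/def2-SVP), the barrier in electronic energy above the reactant at its lowest located minimum in the gas phase reads 8.7 kcal/mol at B3LYP-D3(BJ)/def2-SVP, 8.2 kcal/mol at B3LYP-D3(BJ)/6-31G(d), 10.8 kcal/mol at M06-2X/def2-TZVP, 12.5 kcal/mol at PBE0-D3(BJ)/def2-SVP and 12.1 kcal/mol at ωB97M-V/def2-TZVP.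

Each of these can be held against the level that made the geometries. One comparison swaps the basis set alone: in electronic energy in the gas phase, the change from B3LYP-D3(BJ)/def2-SVP to B3LYP-D3(BJ)/6-31G(d)//B3LYP-D3(BJ)/def2-SVP moves the barrier, counted from the reactant at its lowest located minimum, by 0.5 kcal/mol: the two values count as about the same. A second swaps functional and basis set: in electronic energy in the gas phase, the change from B3LYP-D3(BJ)/def2-SVP to M06-2X/def2-TZVP//B3LYP-D3(BJ)/def2-SVP raises the barrier, counted from the reactant at its lowest located minimum, by 2.1 kcal/mol. A third swaps the functional alone: in electronic energy in the gas phase, the change from B3LYP-D3(BJ)/def2-SVP to PBE0-D3(BJ)/def2-SVP//B3LYP-D3(BJ)/def2-SVP raises the barrier, counted from the reactant at its lowest located minimum, by 3.8 kcal/mol.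

One question remains: where does the step lead?

The step shows a -34.1 kcal/mol reaction energy between the minima at the two ends of the path, in electronic energy at B3LYP-D3(BJ)/def2-SVP in the gas phase.

The step has a -36.1 kcal/mol reaction energy between the minima at the two ends of the path, in electronic energy at ωB97M-V/def2-TZVP//B3LYP-D3(BJ)/def2-SVP in the gas phase.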